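The ring of `CC(=O)O[C:6]1=[CH:1][CH2:2][N:9]=[N:3][CH2:5]1` holds six atoms, in the order C6, C1, C2, N9, N3, C5. An acetoxy group is attached to C6 through its single-bonded oxygen, and C6 carries the ring's carbon-carbon double bond to C1. C5 is the methylene carbon next to C6 and C2 the methylene carbon next to C1. C2 is bonded to N9 and C5 to N3, and a double bond joins the two nitrogens. Two bonds break, C2-N9 and C5-N3. C2-C1 rises to a double bond, C6-C5 rises to a double bond, C1-C6 drops to a single bond and N3-N9 rises to a triple bond. The products are the diene `[CH2:2]=[CH:1][C:6](=[CH2:5])OC(C)=O`, with the acetoxy group still on C6, and dinitrogen, `N#N`.

From these structures one would expect one cyclic transition state in which all six ring atoms take part. The forecaster reasoned that the strength of the new triple bond would give the reaction a strong pull. It concluded that the reaction should be strongly exothermic. The forecaster thought that the acetoxy group should help the emerging conjugation and should lower the barrier against the bare ring. It judged that this effect should be limited because the breaking bonds sit on carbons one step removed.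

How high the climb is and how far the energy falls are questions for the calculation. The level is ωB97M-V/def2-TZVP//B3LYP-D3(BJ)/def2-SVP in the gas phase and the energies are given in electronic energy, unless something else is named; a barrier is counted from the reactant at its lowest located minimum. For the loss of dinitrogen the calculation gives a barrier in electronic energy above the reactant at its lowest located minimum at ωB97M-V/def2-TZVP//B3LYP-D3(BJ)/def2-SVP in the gas phase that comes to 13.2 kcal/mol. The blind forecast of 28.0 kcal/mol for the barrier in electronic energy above the reactant at its lowest located minimum at ωB97M-V/def2-TZVP//B3LYP-D3(BJ)/def2-SVP in the gas phase was 14.8 kcal/mol too high. The overall step comes with a -35.7 kcal/mol reaction energy in electronic energy between the separate, relaxed molecules of the two sides at ωB97M-V/def2-TZVP//B3LYP-D3(BJ)/def2-SVP in the gas phase. As for this energy of reaction, the blind forecast of -46.0 kcal/mol for the reaction energy in electronic energy between the separate, relaxed molecules of the two sides at ωB97M-V/def2-TZVP//B3LYP-D3(BJ)/def2-SVP in the gas phase was 10.3 kcal/mol too low.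

The barrier also depends on the method applied to the fixed geometries. Across five levels, the barrier in electronic energy above the reactant at its lowest located minimum in the gas phase, always with the saddle point and the minima on both sides as optimised at B3LYP-D3(BJ)/def2-SVP, comes to 10.3 kcal/mol at B3LYP-D3(BJ)/def2-SVP, 9.4 kcal/mol at B3LYP-D3(BJ)/6-31G(d), 13.9 kcal/mol at ωB97X-D/6-311+G(d,p), 16.0 kcal/mol at ωB97X-D/def2-SVP and 13.2 kcal/mol at ωB97M-V/def2-TZVP. A change of basis set alone comes first: going from B3LYP-D3(BJ)/def2-SVP to B3LYP-D3(BJ)/6-31G(d)//B3LYP-D3(BJ)/def2-SVP, in electronic energy in the gas phase, moves the barrier, counted from the reactant at its lowest located minimum, by 0.9 kcal/mol, which counts as about the same. A change of functional alone, on the same basis set, is next: going from B3LYP-D3(BJ)/def2-SVP to ωB97X-D/def2-SVP//B3LYP-D3(BJ)/def2-SVP, in electronic energy in the gas phase, raises the barrier, counted from the reactant at its lowest located minimum, by 5.7 kcal/mol. With functional and basis set both changed, going from B3LYP-D3(BJ)/def2-SVP to ωB97X-D/6-311+G(d,p)//B3LYP-D3(BJ)/def2-SVP, in electronic energy in the gas phase, raises the barrier, counted from the reactant at its lowest located minimum, by 3.6 kcal/mol.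

Continuum solvent enters last. Going from the gas phase to a conductor-like polarizable continuum model of acetonitrile at B3LYP-D3(BJ)/def2-SVP, in electronic energy, raises the barrier, counted from the reactant at its lowest located minimum, by 1.6 kcal/mol. The second model of the same solvent is next: going from the gas phase to the SMD (solvation model based on density) continuum model of acetonitrile at B3LYP-D3(BJ)/def2-SVP, in electronic energy, raises the barrier, counted from the reactant at its lowest located minimum, by 2.4 kcal/mol. With the other solvent, going from the gas phase to a conductor-like polarizable continuum model of toluene at B3LYP-D3(BJ)/def2-SVP, in electronic energy, moves the barrier, counted from the reactant at its lowest located minimum, by 0.9 kcal/mol, which counts as about the same. Its second model closes the series: going from the gas phase to the SMD (solvation model based on density) continuum model of toluene at B3LYP-D3(BJ)/def2-SVP, in electronic energy, raises the barrier, counted from the reactant at its lowest located minimum, by 1.5 kcal/mol.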